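`O=[C:5]=[C:7](F)F.[CH:2]#[CH:9]`

Two fluorine atoms sit on C7 of the ketene `O=[C:5]=[C:7](F)F`; C7 is double-bonded to C5, and C5 also bears the oxygen through a double bond. The alkyne `[CH:2]#[CH:9]` has one hydrogen on each of its two carbons, C2 and C9, which share a triple bond. The product side holds one molecule, `O=[C:5]1[C:7](F)(F)[CH:9]=[CH:2]1`. As drawn, from left to right, this step is a [2+2] cycloaddition of a ketene with an alkyne to a cyclobutenone. The ring of the product has four carbon atoms. Two bonds form: C7-C9 joins the fluorine-bearing carbon of the ketene to one alkyne carbon, and C5-C2 joins the carbonyl carbon to the other. No bond breaks outright. C7-C5 drops to a single bond, and C2-C9 drops to a double bond. In the product, C7 has four single bonds, two of them to fluorine, and the carbonyl carbon C5 has C7 and C2 as its ring neighbours. By reaction energy is meant the difference between the separate, relaxed molecules of the two sides; both levels are run on one set of geometries, from B3LYP-D3(BJ)/def2-SVP; the energies are electronic, in the gas phase. This step's reaction energy is -69.3 kcal/mol at B3LYP/def2-SVP and -72.5 kcal/mol at B3LYP-D3(BJ)/def2-SVP; that is a shift of -3.2 kcal/mol. Over 76 counted steps of this class, the median shift is -5.5 kcal/mol, with eight of ten between -7.5 kcal/mol and -4.1 kcal/mol; this step, one of those counted, lies over that span. For a further step of this class, take 5.5 kcal/mol off the value at B3LYP/def2-SVP, and the result estimates its reaction energy at B3LYP-D3(BJ)/def2-SVP; the margin is 2.0 kcal/mol (how far the span above reaches from its median); that margin is on the change of level alone. On this step: -69.3 kcal/mol less 5.5 kcal/mol gives -74.8 kcal/mol, where B3LYP-D3(BJ)/def2-SVP gives -72.5 kcal/mol; the difference, 2.3 kcal/mol, is outside the margin.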